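`Fc1cc(F)cc([C:4]([CH:1]=[C:8]=[O:5])=[O:3])c1.C[C:7]#[CH:2]`

Two bonds have to be made in this step, O3-C7 and C8-C2, and no bond has to be broken outright, as the reaction `Fc1cc(F)cc([C:4]([CH:1]=[C:8]=[O:5])=[O:3])c1.C[C:7]#[CH:2]>>C[c:7]1[o:3][c:4](-c2cc(F)cc(F)c2)[cH:1][c:8](=[O:5])[cH:2]1` makes plain. One partner is an acylketene, `[O:5]=[C:8]=[CH:1][C:4](=[O:3])c1cc(F)cc(F)c1`. Its chain runs from the carbonyl oxygen O3 through the carbonyl carbon C4 and the methine carbon C1 to the ketene carbon C8, which carries the terminal oxygen O5. C4 also bears a difluorophenyl ring, whose two fluorine atoms stand meta to C4. The other partner is propyne, `[CH:2]#[C:7]C`, in which C7 carries the methyl group and C2 carries the terminal hydrogen. The ends of the two partners are thus paired as drawn: O3 joins the methyl-bearing alkyne carbon C7, and C8 joins the terminal alkyne carbon C2. Read around from O3, the product `C[c:7]1[cH:2][c:8](=[O:5])[cH:1][c:4](-c2cc(F)cc(F)c2)[o:3]1` has the sequence O3, C4, C1, C8, C2, C7 and back to O3, so a six-membered ring closes, with one oxygen and five carbons. That ring is a pyranone: C8 holds the carbonyl oxygen O5, C4 holds the difluorophenyl ring, and C7 holds the methyl group, so the two substituents flank O3. C1 and C2 each keep their one hydrogen and lie on either side of C8. In the ketene, O3-C4 is a double bond and C4-C1 a single bond; in the product, O3-C4 drops to a single bond and C4-C1 rises to a double bond. The double bond C1-C8 drops to a single bond. C7-C2, a triple bond in propyne, drops to a double bond. Counted on the drawn structures, three pi bonds of the reactants are traded for two sigma bonds and one pi bond in the product. How high is the barrier of this step? Energies are electronic, at B3LYP-D3(BJ)/def2-SVP; the barrier is counted from the complex of the two partners; each number in a solvent rests on single points at the gas-phase geometries and is set against the gas phase; 0.5 kcal/mol or less counts as about the same. The calculation gives the step a barrier of 17.2 kcal/mol in the gas phase. In acetonitrile the conductor-like model raises the barrier by 0.9 kcal/mol and SMD raises it by 0.6 kcal/mol. In toluene the conductor-like model raises the barrier by 0.5 kcal/mol and SMD lowers it by 0.4 kcal/mol: both count as about the same as in the gas phase. In the conductor-like model the barrier comes out about the same in acetonitrile and in toluene: 0.4 kcal/mol apart. The charges are IAO charges. The labelled atoms are O3, C4, C1, C8 and O5 of the acylketene chain and C7 and C2 of the alkyne; at them O3-C7 and C8-C2 form, C4-C1 rises to a double bond, O3-C4 and C1-C8 drop to single bonds, C7-C2 drops to a double bond, and O5-C8 is drawn double on both sides. At the transition state the labelled atoms bear 0.11 e more charge, signs aside, than at the reactant end of the path. Of every 100 steps computed alike whose labelled atoms bear over 0.10 e more charge, signs aside, at the transition state, acetonitrile in the conductor-like model lowers the barrier in 62, leaves it about the same in 21 and raises it in 17: this step is one of the 17 with the higher barrier; in SMD acetonitrile raises this step's barrier.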